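`COC(C)(C)[C:6]#[CH:3].C[BH:4]C>>COC(C)(C)/[CH:6]=[CH:3]/[B:4](C)C`

`CC(C)(F)[C:6]#[CH:3].C[BH:4]C>>CC(C)(F)/[CH:6]=[CH:3]/[B:4](C)C`

One class holds both reactions shown: taken from left to right as drawn, either one is a hydroboration of an alkyne by a free monomeric borane, boron and hydrogen adding to one side over four centres.

The methoxy member and the fluoro member differ in one group: a methoxy group in the methoxy member stands where a fluorine atom stands in the fluoro member. The left-hand side of each reaction holds two molecules, a terminal alkyne and dimethylborane. Alkyne carbon C3 carries a hydrogen, and alkyne carbon C6 is bonded to a tertiary carbon, which bears two methyl groups and the changed group. Boron atom B4 carries two methyl groups and hydrogen H4. The right-hand side of each reaction holds one molecule, an alkene with a dimethylboryl group on C3 and the former H4 on C6. In both members the right-hand side has the new bonds C3-B4 and C6-H4, and the bond B4-H4 is gone. C3-C6 is a triple bond on the left-hand side and a double bond on the right-hand side. On each side the changed group sits on the tertiary carbon, the neighbour of C6, and so stands one atom removed from C6.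

Only the medium changes; the reaction energies stay electronic and at B3LYP-D3(BJ)/def2-SVP; reactants and products keep their gas-phase structures, and the solvent model is applied to these in a single-point calculation; for both members the reaction energy is taken between the separate, relaxed molecules of the two sides, right-hand side less left-hand side; a difference of 1.0 kcal/mol or less is too close to call; above that, the lower reaction energy is the more negative or less positive one. In the gas phase, -55.2 kcal/mol is computed as the reaction energy of the methoxy member, -57.5 kcal/mol as that of the fluoro member; the fluoro member's reaction energy is the lower of the two, by 2.3 kcal/mol. For the reaction energy in a conductor-like polarizable continuum model of toluene the calculation returns -54.1 kcal/mol for the methoxy member and -56.5 kcal/mol for the fluoro member; the difference comes to 2.4 kcal/mol, and the lower value belongs to the fluoro member. The difference, the fluoro member's reaction energy less the methoxy member's, is itself a reaction energy: that of a formal exchange, the fluoro member's reaction run forwards and the methoxy member's run backwards. The methoxy member's reaction energy shifts by +1.1 kcal/mol between the gas phase and the conductor-like model of toluene; the fluoro member's shifts by +1.0 kcal/mol: the difference goes from -2.3 kcal/mol to -2.4 kcal/mol, a change of 0.1 kcal/mol. For 75 pairs from 50 reactions of the class, a pair's difference changes by a median of 0.2 kcal/mol, against 1.1 kcal/mol for a reaction energy alone, both as sizes; in eight pairs out of ten the change is 0.2 kcal/mol or less; of 50 pairs with a lower member in the gas phase, that member is still the lower in the conductor-like model of toluene in 49, the other one in none, and the call is too close in 1; this pair is part of that count. Looking ahead to the next pair of this class, estimate the difference in the conductor-like model of toluene by the one in the gas phase; eight times out of ten the two lie within 0.2 kcal/mol; the lower member stays the lower in 49 of 50 pairs that can be ranked; the 0.2 kcal/mol of a difference compares with 1.1 kcal/mol for a reaction energy on its own: at least double; the 0.2 kcal/mol reflects how the differences scatter, not how accurate the continuum model is. Carried over unchanged, this pair's difference would be off by 0.1 kcal/mol, within the 0.2 kcal/mol allowed; the ranking is the same both times: the fluoro member lies lower in the gas phase and in the conductor-like model of toluene.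

How often such an estimate holds was counted on some computed cases of the class; for further cases it may hold less often.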